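Bonds to make and rework in `C/[C:2]([C:5](O)=[O:6])=[CH:9]\N>>C[C:2]1=[C:5](O)[O:6][C@H:9]1N`: C9-O6, C2-C9, C5-C2 and C5-O6. This step is classed by the bonds that change in it: a carbon-oxygen bond forms, a carbon-carbon single bond becomes a double bond, a carbon-carbon double bond becomes a single bond and a carbon-oxygen double bond becomes a single bond; the other members are steps that start from one molecule, taken from a public data set and computed anew, that share this pattern. For the class it counts which bonds change and which of them share an atom, nothing else in the molecule; no member has more than 8 non-hydrogen atoms.

The reactant is a single open-chain molecule, a carboxylic acid with a carbon-carbon double bond between C2 and C9. C2 carries a methyl group and the acid carbon C5. C9 carries one hydrogen and an amino group, and as drawn the amino group stands cis to that methyl group, on the opposite side of the double bond from C5. C5 carries a hydroxyl group and is double-bonded to the carbonyl oxygen O6, which sits three bonds away from C9 along the chain. Nothing in the drawing carries a formal charge.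

For the step itself: O6 attaches to C9, so C9-O6 forms. C2-C9 drops to a single bond, C5-C2 rises to a double bond, and C5-O6 drops to a single bond. New in the product is a four-membered ring, running C2, C5, O6, C9 and back to C2, with O6 as its one oxygen. C9 now bears O6 beside its amino group and hydrogen, and is a stereocentre as drawn; C5 bears its hydroxyl group on the ring double bond.

In this class one molecule passes through the saddle point; level, geometries and harmonic frequencies: B3LYP-D3(BJ)/def2-SVP, gas phase; both barriers count from the minimum at the reactant end of the path. Vibrations keep half a quantum each even at absolute zero: the zero-point energy; its change on the way to the saddle point goes into the barrier. -0.5 kcal/mol: that is the correction of this step, whose barrier is 46.9 kcal/mol in electronic energy and 46.4 kcal/mol with zero-point energy. 108 steps counted for the class: a median correction of -0.9 kcal/mol, four in five between -1.6 kcal/mol and -0.3 kcal/mol; this step's correction lies inside that range. A margin of 0.7 kcal/mol around the electronic barrier less 0.9 kcal/mol took in at least four in five of these steps: keep it for a further step. What the median correction gives here, 46.0 kcal/mol, misses the computed 46.4 kcal/mol by 0.4 kcal/mol: inside the margin.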